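`Cl[C:6]([CH:1]=[C:3]=[O:7])=[O:9].C[Si](C)(C)[C:10]#[CH:2]>>C[Si](C)(C)[c:10]1[c:3](=[O:7])[cH:1][c:6](Cl)[o:9][cH:2]1`

`Cl[C:6]([CH:1]=[C:3]=[O:7])=[O:9].FC(F)(F)[C:10]#[CH:2]>>FC(F)(F)[c:10]1[c:3](=[O:7])[cH:1][c:6](Cl)[o:9][cH:2]1`

Read from left to right, both reactions drawn here are of one class: each is a [4+2] cycloaddition of an alpha-oxoketene with an alkyne to a 4H-pyran-4-one.

The single change: the trimethylsilyl member has a trimethylsilyl group on C10 of the terminal alkyne, and the trifluoromethyl member has a trifluoromethyl group on that atom. The rest of the drawing is common to both. The partner molecule is a ketene: C3 carries O7 and is double-bonded to C1, and C1 bears a hydrogen and the acid chloride carbon C6, which holds chlorine and the carbonyl oxygen O9. In the alkyne, C2 carries the hydrogen and is triple-bonded to C10. Two bonds form, O9-C2 and C3-C10, and no bond breaks outright as drawn. In the drawing, C6-C1 rises to a double bond, O9-C6 drops to a single bond, C1-C3 drops to a single bond, and C2-C10 drops to a double bond. The changed group stands directly on C10, one end of the new C3-C10 bond. Each product is a six-membered ring with one ring oxygen. Going round it: O9, C2, C10, C3, C1, C6. O7 sits on C3 as the ring carbonyl oxygen, chlorine stays on C6, and C1 and C2 each keep a hydrogen.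

Electronic energy and the gas phase apply to every barrier here; two barriers that lie 1.0 kcal/mol or less apart count as too close to call; both members' barriers are counted from the separated molecules; the energies at both levels rest on the geometries optimised at B3LYP-D3(BJ)/def2-SVP.

The trimethylsilyl member's barrier stands at 12.5 kcal/mol and the trifluoromethyl member's at 17.8 kcal/mol at B3LYP-D3(BJ)/def2-SVP; the trimethylsilyl member's is the lower by 5.3 kcal/mol.

For the trimethylsilyl member the barrier at B3LYP-D3(BJ)/def2-TZVP is 16.3 kcal/mol, for the trifluoromethyl member it is 22.0 kcal/mol; the trimethylsilyl member's is the lower by 5.7 kcal/mol.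

Between B3LYP-D3(BJ)/def2-SVP and B3LYP-D3(BJ)/def2-TZVP the two barriers move by +3.8 kcal/mol (the trimethylsilyl member) and +4.2 kcal/mol (the trifluoromethyl member); the gap, the trifluoromethyl member's barrier less the trimethylsilyl member's, goes from +5.3 kcal/mol to +5.7 kcal/mol: a move of 0.4 kcal/mol.

With 299 pairs of 216 reactions of this class counted, 3.6 kcal/mol is the median size of a barrier's move and 0.3 kcal/mol that of a gap's; eight of ten gaps move by 0.6 kcal/mol or less; counted over the 196 pairs whose gap is called at B3LYP-D3(BJ)/def2-SVP: the same order at B3LYP-D3(BJ)/def2-TZVP in 179, the other order in none, too close to call in 17; this pair is one of those counted.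

Turning to a further pair of the class, the gap at B3LYP-D3(BJ)/def2-TZVP is usually found within 0.6 kcal/mol of the gap at B3LYP-D3(BJ)/def2-SVP; the barriers themselves move at least twice as far: 3.6 kcal/mol in the median against 0.3 kcal/mol; the 0.6 kcal/mol comes from the spread of the gaps' moves and says nothing of the error of either level.

This pair's gap moves by 0.4 kcal/mol, within the allowance of 0.6 kcal/mol; the trimethylsilyl member has the lower barrier at B3LYP-D3(BJ)/def2-SVP and at B3LYP-D3(BJ)/def2-TZVP alike: the order holds.

How often such an estimate holds was counted on some computed cases of the class; for further cases it may hold less often.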